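Start with what is drawn. In `C[C:5](C)([C:6]#[N:9])[C:4](N)=O` the carbon C5 carries four carbon neighbours: two methyl groups, the cyano carbon C6 and the carbonyl carbon C4. C4 is the carbon of a primary amide, bonded to an oxygen and an amino group. C6 is triply bonded to N9, the far end of the cyano group. In the product `C[C:5](C)=[C:6]=[N:9][C:4](N)=O` the amide carbon sits on N9, and C5, C6 and N9 are joined by two cumulated double bonds. To get there, C4-C5 breaks and C4-N9 forms. Along with that, C5-C6 rises to a double bond, and the triple bond between C6 and N9 goes to a double bond. The reacting atoms C4, C5, C6 and N9 form a ring of four atoms at the transition state.

What would one expect from the drawings alone? The forecaster reasoned that the bond to be cut is a strong one between an acyl carbon and a fully substituted carbon. It reasoned that the nitrogen stands at the far end of a linear rod, so that C4 would have to lift away from C5 before any new bond to N9 could develop. The forecaster pictured a detached acyl fragment swinging over to the nitrogen, and it expected a single transition state on a path with a cleavage phase and a closure phase. The forecaster thought that the carbonyl and amino groups on C4 would ease the migration somewhat, and that the methyl groups and the cyano group should help C5 to let go. The forecaster judged the product to be the poorer in stability of the two, so the transition state should resemble the product and lie late. The shift was expected to be costly all the same.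

Now the path itself. Two conventions come in here: what follows is electronic energy at B3LYP-D3(BJ)/def2-SVP in the gas phase wherever nothing else is named, with each barrier counted from the minimum at the reactant end of the path, and by bond order is meant the Wiberg bond order in the IAO basis.

The thing to watch on the way up is how the amide carbon stands between its old partner C5 and its new partner N9. 23% into the stretch of the path in which the bonds change, the electronic energy at B3LYP-D3(BJ)/def2-SVP in the gas phase stands at 48.4 kcal/mol above the minimum at the reactant end of the path; C4-N9 is 2.44 Å long (bond order 0.07), C4-C5 is 1.94 Å long (0.62).

Next, look at the same two distances at the top of the profile. 60% into that stretch the energy stands at 78.2 kcal/mol; C4-N9 is 2.02 Å long (bond order 0.26), C4-C5 is 2.32 Å long (0.19). This is the saddle point, and the climb to it comes out as a barrier of 78.2 kcal/mol in electronic energy above the minimum at the reactant end of the path at B3LYP-D3(BJ)/def2-SVP in the gas phase. An energy on the same geometries with the second method gives a barrier of 83.7 kcal/mol in electronic energy above the minimum at the reactant end of the path at ωB97M-V/def2-TZVP//B3LYP-D3(BJ)/def2-SVP in the gas phase.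

As for the height, the blind forecast of 55.0 kcal/mol for the barrier in electronic energy above the minimum at the reactant end of the path at B3LYP-D3(BJ)/def2-SVP in the gas phase lies 23.2 kcal/mol under the calculated value.

Do the two bonds at C4 change one after the other? The blind forecast that C4-C5 would change before C4-N9 along the path holds: along the path C4-C5 changes before C4-N9.

On where the saddle point sits, the forecast that the transition state would be late does not hold: judged by how far the bond changes have come, the transition state is central.

Regarding the form of the path, the forecast that the path would run in two stages does not hold: the path runs in one stage.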